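`CC[N:6]=[N+:2]=[N-:8].Fc1ccccc1[C:7]#[CH:9]`

Two bonds have to be made, N6-C9 and N8-C7, and every atom of both molecules stays in the new molecule. The reaction as drawn is `CC[N:6]=[N+:2]=[N-:8].Fc1ccccc1[C:7]#[CH:9]>>CC[n:6]1[n:2][n:8][c:7](-c2ccccc2F)[cH:9]1`. The step drawn here, read from left to right, is a 1,3-dipolar cycloaddition of an azide to an alkyne.

The azide `CC[N:6]=[N+:2]=[N-:8]` has a chain of three nitrogen atoms. N6 stands at one end of the chain and carries the ethyl group, N2 stands in the middle with the formal positive charge, and N8 stands at the other end with the formal negative charge. The alkyne `Fc1ccccc1[C:7]#[CH:9]` has a triple bond between C7 and C9. C7 carries the fluorophenyl group and C9 carries a hydrogen. The fluorine is attached to the ring carbon next to the one that carries C7.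

The product `CC[n:6]1[n:2][n:8][c:7](-c2ccccc2F)[cH:9]1` contains a ring of five atoms, three of them nitrogen and two of them carbon, in the sequence N6, N2, N8, C7, C9. The ethyl group stays on N6 and the fluorophenyl group stays on C7, so the two ends of the azide chain are told apart in the ring: C9 is joined to N6, and C7 is joined to N8. N6-N2 and N2-N8, the bonds of the azide chain, stand in that ring as well, and so does C9-C7, the triple bond of the alkyne.

The setting, unless another is named: electronic energy, B3LYP-D3(BJ)/def2-SVP, the gas phase, with a barrier measured from the complex of the two partners. By bond order is meant the Wiberg bond order in the IAO basis, by charge the IAO charge. The path has a single stage.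

The atoms to look at along this path are the pair N6 and C9 and the pair N8 and C7. In the calculation, at 25% of the stretch of the path in which the bonds change, the electronic energy at B3LYP-D3(BJ)/def2-SVP in the gas phase is 20.3 kcal/mol above the complex of the two partners, with N6-C9 at 2.12 Å (bond order 0.28), N8-C7 at 2.35 Å (0.21).

Where does the transition state lie? The transition state comes at 29% of the stretch of the path in which the bonds change.

How far have the two forming bonds come at that structure? The two forming bonds have made 22% of their change in bond order at the transition state, on average: by that measure (under 40% early, over 60% late) it is early; where it lies on the way, in per cent of the stretch, is another measure.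

How high is the barrier of this step? The calculation finds a 20.5 kcal/mol barrier in electronic energy above the complex of the two partners at B3LYP-D3(BJ)/def2-SVP in the gas phase. Right beside it stands a 23.5 kcal/mol barrier in electronic energy above the complex of the two partners at ωB97M-V/def2-TZVP//B3LYP-D3(BJ)/def2-SVP in the gas phase.

Then N6-C9 and N8-C7 are the bonds to look at again. On the calculated path, at 98% of the stretch of the path in which the bonds change, the electronic energy at B3LYP-D3(BJ)/def2-SVP in the gas phase is 51.1 kcal/mol below the complex of the two partners, with N6-C9 at 1.41 Å (bond order 1.21), N8-C7 at 1.46 Å (1.21). At 98% of that stretch the path is not yet at its end: the energy there lies 15.9 kcal/mol above the minimum at the product end of the path. The calculation gives a reaction energy that comes to -67.0 kcal/mol in electronic energy between the minima at the two ends of the path at B3LYP-D3(BJ)/def2-SVP in the gas phase.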